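`CC(C)/[CH:3]=[S+:6]/[O-:9].C1CC([CH:8]=[CH2:5])C1`

Start with four bonds, called by their labels, C3-C5, O9-C8, C3-S6 and C5-C8, and hold them against the reaction as drawn: `CC(C)/[CH:3]=[S+:6]/[O-:9].C1CC([CH:8]=[CH2:5])C1>>CC(C)[C@@H:3]1[S:6][O:9][C@@H:8](C2CCC2)[CH2:5]1`. The step drawn here, read from left to right, is a 1,3-dipolar cycloaddition of a sulfine (a thiocarbonyl oxide) to an alkene.

What do you have on the left? One partner is the sulfine `CC(C)/[CH:3]=[S+:6]/[O-:9]`. Its C3 is joined to S6 by a double bond, and S6 is joined to O9 by a single bond. You will also see the formal charges: S6 carries the plus, O9 carries the minus. The other partner is the alkene `C1CC([CH:8]=[CH2:5])C1`, with its double bond between C8 and C5. And on the right? The product `CC(C)[C@@H:3]1[S:6][O:9][C@@H:8](C2CCC2)[CH2:5]1` is one molecule, and it holds a ring of five atoms that runs from C3 to S6, on to O9, on to C8, on to C5 and back to C3.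

Which bonds form, then? Two of them do. C3-C5 is a new bond between the carbon of the sulfine and the methylene end of the alkene. O9-C8 is a new bond between the oxygen of the sulfine and the other alkene carbon. Does anything break? As drawn, no atom parts from a neighbour it had on the left. C3-S6 drops to a single bond, and C5-C8 drops to a single bond. S6-O9 is drawn single on both sides.

What do the reacting atoms bear? C3 bears one hydrogen and an isopropyl group. C5 bears two hydrogens and no other group. C8 bears one hydrogen and a cyclobutyl ring, attached through one of its ring carbons, and none of the bonds of that four-membered ring changes. S6 has no substituent beyond C3 and O9, and O9 is bonded to S6 alone. In the product, S6 and O9 stand side by side in the ring, C3 keeps the isopropyl group, C8 keeps the cyclobutyl ring, and C5 stands between C3 and C8 as the ring's methylene. Both C3 and C8 are drawn there with a defined configuration.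

And the transition state? It is exo, and at the saddle point the reacting atoms form a ring of five atoms.

Energies are electronic, at B3LYP-D3(BJ)/def2-SVP in the gas phase, counted from the complex of the two partners; how far a bond has come means the share made of its change in Wiberg bond order between the path's two ends. 14.5 kcal/mol is the barrier, -39.6 kcal/mol the reaction energy. The saddle point has C3-C5 at 2.17 Å (bond order 0.40) and O9-C8 at 2.27 Å (bond order 0.27). At the saddle point the two forming bonds have come 34% of their way on the mean; its class, 299 steps computed alike, has a median of 37%, with eight of ten from 33% to 39%: this step lies at the lower edge of that span, within a point of its end. These steps split at their median reaction energy, -30.6 kcal/mol: the more downhill half has its saddle points at a median of 36%, the other half at 38%: in this class the bonds have come less far at the saddle points of the more downhill steps; this step is of the more downhill half. Three classes computed alike, in the order of their median reaction energies, each with that median and with the median of how far the bonds have come at its saddle points: a 1,3-dipolar cycloaddition of an azomethine ylide to an alkyne, 123 steps: -67.2 kcal/mol, 21%; this step's class, 299 steps: -30.6 kcal/mol, 37%; a loss of carbon monoxide from a pyrrole-2,3-dione to an imidoylketene, 49 steps: +39.7 kcal/mol, 75%. Within 4 points of the median of this step's class: there lie eight of ten or more of its steps, and so much a next step of the class has to allow for; less far the more downhill that next step is. The def2-SVP basis is too small for the bonds of oxidised sulfur. On the same geometries the more reliable ωB97M-V/def2-TZVP gives this step a barrier of 21.8 kcal/mol and a reaction energy of -34.3 kcal/mol. At ωB97M-V/def2-TZVP the median reaction energy for this step's class would be about -27 kcal/mol in place of -30.6 kcal/mol. At ωB97M-V/def2-TZVP the median reaction energy for the loss of carbon monoxide from a pyrrole-2,3-dione to an imidoylketene would be about +31 kcal/mol in place of +39.7 kcal/mol.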